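The bonds to make and break in `CCOC(=O)C[C@@:3]1([Cl:7])[N:8]=[N:1]1>>CCOC(=O)C[C:3][Cl:7].[N:8]#[N:1]` are these: C3-N8 and C3-N1 break, and N8-N1 rises to a triple bond. The step drawn here, read from left to right, is a loss of dinitrogen from a diazirine to a carbene.

The reactant, `CCOC(=O)C[C:3]1([Cl:7])[N:8]=[N:1]1`, is built on a three-membered ring of one carbon and two nitrogens. C3 is the ring carbon. N8 and N1 are the ring nitrogens, joined to each other by a double bond as drawn, and each is joined to C3 by a single bond. C3 carries two further groups. One is the chlorine Cl7. The other is a side chain: a methylene group, then the carbonyl carbon of an ethyl ester. That gives C3 four single bonds and leaves the ring with no hydrogen on it. Neither nitrogen bears a substituent outside the ring, and no atom in the drawing has a formal charge. The ester group is separated from C3 by the methylene group, and its carbonyl and ethoxy oxygen are drawn the same on both sides of the arrow.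

The two nitrogens leave as `[N:8]#[N:1]`, a separate molecule in which N8 and N1 bear nothing else. What stays behind is `CCOC(=O)C[C:3][Cl:7]`: the ring is gone, and C3 now bears two groups, Cl7 and the methylene carbon of the side chain, with no charge drawn. The C3-Cl7 bond is drawn as a single bond on both sides of the arrow.

The geometries come from B3LYP-D3(BJ)/def2-SVP; the barriers, electronic energies in the gas phase, count from the reactant at its lowest located minimum. 34.4 kcal/mol at B3LYP-D3(BJ)/def2-SVP, 35.4 kcal/mol at ωB97M-V/def2-TZVP: this step's barrier moves by +1.0 kcal/mol between the two. In its class, 56 steps computed alike, the same change comes to +1.3 kcal/mol in the median and to between -0.2 kcal/mol and +2.7 kcal/mol in eight of ten: this step lies inside that span. In eight of ten or more of these steps the class's median, added to the barrier at B3LYP-D3(BJ)/def2-SVP, gave the barrier at ωB97M-V/def2-TZVP to within 1.5 kcal/mol: on a next step of the class computed alike allow for that much. For this step too the sum came within the allowance: 35.7 kcal/mol, 0.3 kcal/mol from its barrier at ωB97M-V/def2-TZVP; taken as it is, the barrier at B3LYP-D3(BJ)/def2-SVP misses that at ωB97M-V/def2-TZVP by 1.0 kcal/mol; this step is itself among the 56 steps counted.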